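`CC[S+:4]([CH2:6][CH3:7])[CH-:2]c1ccccc1Cl`

H7-C2 has to be made, and H7-C7 and C6-S4 have to be broken, in the step `CC[S+:4]([CH2:6][CH3:7])[CH-:2]c1ccccc1Cl>>[CH2:7]=[CH2:6].CC[S:4][CH2:2]c1ccccc1Cl`. The step drawn here, read from left to right, is an alpha',beta elimination of a free sulfonium ylide over five centres, the ylide carbon taking the beta hydrogen, giving an alkene and a sulfide.

The reactant `CC[S+:4]([CH2:6][CH3:7])[CH-:2]c1ccccc1Cl` can be read atom by atom. S4 carries a formal positive charge and three carbon substituents: an ethyl group that takes no part in the drawn changes, the C6 methylene of the other ethyl group, and C2. C2 carries the formal negative charge, one hydrogen and the ortho-chlorophenyl ring, and it is bonded directly to S4. C7 is the methyl carbon joined to C6, and it bears H7.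

On the other side of the arrow, C7 and C6 make up the alkene `[CH2:7]=[CH2:6]`, in which C7-C6 rises to a double bond. S4 and C2 stay joined in the sulfide `CC[S:4][CH2:2]c1ccccc1Cl`, where C2 bears the former H7 beside its own hydrogen, and neither S4 nor C2 carries a formal charge. The structures settle which bonds change; they leave open the position of the transition state and the relation between the two bonds at H7.

As to the energies, what follows is electronic energy at B3LYP-D3(BJ)/def2-SVP in the gas phase, with each barrier counted from the minimum at the reactant end of the path, wherever nothing else is named. The bond orders are of Wiberg's kind, in the IAO basis.

The atoms to watch along the path are H7, C2, C7, C6 and S4: 25% of the way along the stretch of the path in which the bonds change, the electronic energy at B3LYP-D3(BJ)/def2-SVP in the gas phase lies 5.7 kcal/mol above the minimum at the reactant end of the path; H7-C2 measures 2.17 Å (bond order 0.05), H7-C7 measures 1.11 Å (0.90), C6-S4 measures 2.09 Å (0.65).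

Where does the transition state lie? The transition state comes at 59% of the stretch of the path in which the bonds change.

How high is that saddle point? The calculation arrives at a barrier that comes to 12.8 kcal/mol above the minimum at the reactant end of the path, in electronic energy at B3LYP-D3(BJ)/def2-SVP in the gas phase. Beside it stands a barrier that comes to 22.5 kcal/mol above the minimum at the reactant end of the path, in electronic energy at ωB97M-V/def2-TZVP//B3LYP-D3(BJ)/def2-SVP in the gas phase.

H7 is the one atom shared by H7-C7 and H7-C2. Do these two bonds change together or one after the other? Along the path H7-C7 and H7-C2 change together. H7-C7 and H7-C2 are about equally far along at the transition state.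

C6-S4 is the bond that links the alkene carbons to S4. Where does C6-S4 stand against H7-C2 and H7-C7 at the transition state? C6-S4 is further along than H7-C2 at the transition state, and C6-S4 is further along than H7-C7 at the transition state.

And how far have the bond changes come overall at that point? Judged by how far the bond changes have come at the transition state, 40% on average (under 40% early, over 60% late), the transition state is central; the per cent of the stretch says where it lies on the way, which is another measure. Along the path the bonds change in one stage.

Return now to H7-C2, H7-C7 and C6-S4: 100% of the way along the stretch of the path in which the bonds change, the electronic energy at B3LYP-D3(BJ)/def2-SVP in the gas phase lies 14.2 kcal/mol below the minimum at the reactant end of the path; H7-C2 measures 1.11 Å (bond order 0.89), H7-C7 measures 2.10 Å (0.04), C6-S4 measures 2.79 Å (0.07). The point at 100% of that stretch is not the path's end: its energy stands 7.9 kcal/mol above the minimum at the product end of the path. The step as drawn comes out with a -22.1 kcal/mol reaction energy between the minima at the two ends of the path, in electronic energy at B3LYP-D3(BJ)/def2-SVP in the gas phase.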